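The question is which bonds change in the step `C1C[C:5](=[O+:6][O-:3])C1.CCC(=O)C1([SH:4])CC1>>CCC(=O)C1([S:4][C:5]2([O:6][OH:3])CCC2)CC1`, how far each has come at the transition state, and how high the barrier is.

C5-S4 forms, O3-H4 forms and S4-H4 breaks. C5-O6 drops to a single bond. The step drawn here, read from left to right, is an addition of the S-H bond of a single thiol molecule across a carbonyl oxide, computed in the gas phase. Partner A is `[O-:3][O+:6]=[C:5]1CCC1`, which bears O3, C5 and O6, and partner B is `CCC(=O)C1([SH:4])CC1`, which bears H4 and S4.

Partner A has a four-membered carbon ring. C5 is a member of that ring and carries O6, which bears the formal positive charge; O6 carries the terminal O3, which bears the formal negative charge. Partner B has a three-membered carbon ring. S4 stands on a ring carbon that also bears a ketone group with an ethyl end.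

Do these bonds change in a single event, or does the path pass through an intermediate? The path runs in one stage.

How long are the three bonds at the saddle point? The path begins with an S4-H4 distance of 1.38 Å at the reactant end of the path; the optimised structure has C5-S4 at 2.71 Å and O3-H4 at 1.50 Å and S4-H4 at 1.47 Å at the transition state. By bond order is meant the Wiberg bond order in the IAO basis, at B3LYP-D3(BJ)/def2-SVP. How far has each bond come? Bond by bond, C5-S4 stands at 22% of its change in bond order at the transition state, O3-H4 stands at 22% of its change in bond order and S4-H4 stands at 20% of its change in bond order. And C5-O6? The saddle point holds a C5-O6 bond order of 1.42. Where does it lie between the two ends? This is an early transition state.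

How do O3-H4 and S4-H4 compare? Along the path O3-H4 and S4-H4 change together, and O3-H4 and S4-H4 are about equally far along at the transition state. What moves in the mode that crosses the saddle point? The structure has a single imaginary frequency of 310i cm-1, and of the stretching of the three forming and breaking bonds in the imaginary mode, O3-H4 makes up 70%.

Now the energies. Here the level is PBE0-D3(BJ)/def2-TZVP//B3LYP-D3(BJ)/def2-SVP in the gas phase, energies are told in free energy (harmonic, 1 atm) and a barrier is measured from the separated molecules, save where something else is named. Which pairing of frontier orbitals lies closer in energy? In the calculation, the gap from the HOMO of partner A to the LUMO of partner B at B3LYP-D3(BJ)/def2-SVP, 5.4 eV, is larger than the gap from the HOMO of partner B to the LUMO of partner A at B3LYP-D3(BJ)/def2-SVP, 4.6 eV. What does it cost, in electronic energy, to bend each partner into shape? Here the electronic distortion energy of partner A at B3LYP-D3(BJ)/def2-SVP in the gas phase, 5.9 kcal/mol, is larger than that of partner B, 4.6 kcal/mol. Against this cost stands an electronic interaction energy of -22.5 kcal/mol between the two distorted partners at the transition state at B3LYP-D3(BJ)/def2-SVP in the gas phase.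

How high is the climb? The calculation gives a barrier that comes to 6.4 kcal/mol above the separated molecules, in free energy (harmonic, 1 atm) at PBE0-D3(BJ)/def2-TZVP//B3LYP-D3(BJ)/def2-SVP in the gas phase. Where does the step end? It ends with a -27.8 kcal/mol reaction energy between the separate, relaxed molecules of the two sides, in free energy (harmonic, 1 atm) at PBE0-D3(BJ)/def2-TZVP//B3LYP-D3(BJ)/def2-SVP in the gas phase.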